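The frontier orbitals of the two molecules in `[CH:3]#[N+:2][NH-:6].c1ccc([C:5](C2CC2)=[O:7])cc1>>c1ccc([C@:5]2(C3CC3)[NH:6][N:2]=[CH:3][O:7]2)cc1` make the starting point. As drawn, from left to right, this step is a 1,3-dipolar cycloaddition of a nitrile imine to a carbonyl group. Partner A is `[CH:3]#[N+:2][NH-:6]`, which bears N2, C3 and N6, and partner B is `[O:7]=[C:5](c1ccccc1)C1CC1`, which bears C5 and O7. Partner A has the HOMO of partner A at -6.5 eV at B3LYP-D3(BJ)/def2-SVP and the LUMO of partner A at -0.7 eV at B3LYP-D3(BJ)/def2-SVP. Partner B has the HOMO of partner B at -6.9 eV at B3LYP-D3(BJ)/def2-SVP and the LUMO of partner B at -1.7 eV at B3LYP-D3(BJ)/def2-SVP. Which occupied orbital lies closer to the empty orbital of the other molecule? The gap from the HOMO of partner B to the LUMO of partner A at B3LYP-D3(BJ)/def2-SVP, 6.3 eV, is larger than the gap from the HOMO of partner A to the LUMO of partner B at B3LYP-D3(BJ)/def2-SVP, 4.8 eV.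

The drawn structures show what has to happen at the atoms. Two bonds form: C3-O7 joins the terminal carbon of partner A to the carbonyl oxygen, and N6-C5 joins the negatively charged nitrogen to the carbonyl carbon. C5 bears a phenyl ring and a cyclopropane ring, and both groups stay on it in the product. The atoms C3, N2, N6, C5 and O7 close a ring of five. C3-N2 is drawn triple in partner A and double in the product, and O7-C5 is drawn double in partner B and single in the product.

In what comes next, by bond order is meant the Wiberg bond order in the IAO basis, at B3LYP-D3(BJ)/def2-SVP. How long are the two new bonds at the saddle point, how far has each come, and does one run ahead of the other? The optimised structure has lengths of 2.01 Å for C3-O7 and 2.21 Å for N6-C5 at the transition state. The ends of these bonds in the product are a C3-O7 distance of 1.36 Å at the product end of the path and an N6-C5 distance of 1.49 Å. The new bonds carry C3-O7 with a bond order of 0.30 at the transition state and N6-C5 with a bond order of 0.29, while the other three ring bonds stand at C3-N2 with a bond order of 2.15, O7-C5 with a bond order of 1.50 and N2-N6 with a bond order of 1.39. In terms of progress, C3-O7 has made 29% of its change in bond order, and N6-C5 has made 30% of its change in bond order. N6-C5 and C3-O7 are about equally far along at the transition state. This is an early transition state, and the path runs in one stage.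

How high is the climb to this point? Energies are given in electronic energy at ωB97M-V/def2-TZVP//B3LYP-D3(BJ)/def2-SVP in the gas phase and a barrier is counted from the complex of the two partners, unless something else is named. The calculation gives a barrier that comes to 16.0 kcal/mol in electronic energy above the complex of the two partners at ωB97M-V/def2-TZVP//B3LYP-D3(BJ)/def2-SVP in the gas phase. What does it cost to bend each partner into shape, and what comes back from their contact? Counted from the separated molecules, the 18.6 kcal/mol of electronic energy to distort partner A, the 5.7 kcal/mol of electronic energy to distort partner B and the electronic interaction energy of -16.5 kcal/mol between them add up to the barrier of 7.8 kcal/mol in electronic energy above the separated molecules at B3LYP-D3(BJ)/def2-SVP in the gas phase. Where does the step end? The path closes with a reaction energy of -43.3 kcal/mol in electronic energy between the minima at the two ends of the path at ωB97M-V/def2-TZVP//B3LYP-D3(BJ)/def2-SVP in the gas phase.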